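`CC[C@@H:9](CC(C)C)[C:2](=O)[CH:8]=[N+:3]=[N-:5]`

Which bonds must be made and broken, among them C9-C8, C9-C2 and C8-N3, in the step `CC[C@@H:9](CC(C)C)[C:2](=O)[CH:8]=[N+:3]=[N-:5]>>CC[C@@H:9](CC(C)C)[CH:8]=[C:2]=O.[N:3]#[N:5]`? As drawn, from left to right, this step is a Wolff rearrangement.

One bond forms and two break: C9-C8 is new on the product side, while C9-C2 and C8-N3 are gone. The reactant is an alpha-diazo ketone. Its carbonyl carbon, C2, is bonded to C9 on one side and to C8 on the other. C8 carries the diazo group, in which N3 is drawn with a formal positive charge and the terminal nitrogen, N5, with a formal negative charge. C9 is a stereocentre bearing a hydrogen, an ethyl group and an isobutyl group, and its bond to C2 is the one that breaks. In the drawn configuration of the product, C8 stands in the place of C2 at this centre. The product side holds two molecules. The larger one is a ketene: C2-C8 rises to a double bond, C2 is the central carbon of the ketene unit, and C8 is its carbon bonded to C9. The other molecule is dinitrogen, made up of N3 and N5 alone. N3-N5, drawn as a double bond in the reactant, is drawn as a triple bond here, and neither product carries a formal charge.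

A reaction energy here is the product side's energy less the reactant side's, taken between the separate, relaxed molecules of the two sides; a single level serves throughout, B3LYP-D3(BJ)/def2-SVP in the gas phase, for geometries and harmonic frequencies too; throughout this class one molecule becomes two; each species counts as an ideal gas at 1 atm, 298.15 K. For this step the calculation gives a reaction energy of -21.6 kcal/mol in electronic energy and of -34.4 kcal/mol in free energy: its correction is -12.8 kcal/mol. One molecule ends as two, so vibration has turned into free motion: the entropy term alone comes to -10.8 kcal/mol; beside the entropy term stands -2.0 kcal/mol of zero-point energy and thermal enthalpy. Over all 8,144 computed steps in which one molecule becomes two, whatever their class, none larger than 24 non-hydrogen atoms, the middle one of the corrections is -15.1 kcal/mol; four in five stay between -17.1 kcal/mol and -13.3 kcal/mol; for a step whose class is not counted, that gives: electronic reaction energy less 15.1 kcal/mol, margin 2.0 kcal/mol. The margin is too narrow for some kinds of splitting, though, which take off about 18 kcal/mol. Among 110 counted steps of this class the median correction is -12.7 kcal/mol; -13.3 kcal/mol to -12.1 kcal/mol holds four in five; this step lies inside that range. With the class known, take 12.7 kcal/mol off a further step's electronic reaction energy to get the one in free energy, with a margin of 0.6 kcal/mol, that range's farthest reach from its median; the two margins come from how far the corrections scatter; the error of the level itself is in neither. On this step the coarser rule gives -36.7 kcal/mol against -34.4 kcal/mol computed: 2.3 kcal/mol apart, outside the coarser rule's margin of 2.0 kcal/mol. The class's rule, worked likewise: -21.6 kcal/mol less 12.7 kcal/mol gives -34.3 kcal/mol, 0.1 kcal/mol from the computed -34.4 kcal/mol, inside the class's margin of 0.6 kcal/mol; here the class's rule comes nearer. With the geometries unchanged, a better level, ωB97M-V/def2-TZVP, gives this step an electronic reaction energy of -32.4 kcal/mol.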